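`C[C@H:3]1[CH2:8][C:5](=O)[O:2]1`

Two ring bonds have to go in this step: C8-C3 breaks and O2-C5 breaks. The reactant `C[C@H:3]1[CH2:8][C:5](=O)[O:2]1` is a ring of four atoms, in which O2 links C3 to the carbonyl carbon C5 and the methylene C8 links the same two carbons on the other side. Once both bonds are cut, the ring falls into two fragments. C3 keeps O2 and its methyl group, and C3-O2 rises to a double bond, which gives `C[CH:3]=[O:2]`. C5 keeps C8 and its carbonyl oxygen, and C8-C5 rises to a double bond, which gives `O=[C:5]=[CH2:8]`. The whole change reads `C[C@H:3]1[CH2:8][C:5](=O)[O:2]1>>C[CH:3]=[O:2].O=[C:5]=[CH2:8]`.

The drawn structures leave the energetic questions open. How high does the saddle point of this cleavage lie? From which point is that height counted? How does the number move when the same geometries are evaluated by other methods, or placed in a continuum solvent?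

A convention is needed at this point: what follows is electronic energy at ωB97M-V/def2-TZVP on geometries from B3LYP-D3(BJ)/def2-SVP in the gas phase wherever nothing else is named, with each barrier counted from the reactant at its lowest located minimum. For the cleavage of the ring the calculation then finds a 56.8 kcal/mol barrier in electronic energy above the reactant at its lowest located minimum at ωB97M-V/def2-TZVP//B3LYP-D3(BJ)/def2-SVP in the gas phase.

The starting point of the count comes next. Only one molecule enters the step, and the alternative zero available is the minimum reached by following the path back from the saddle point. Counted from there, the same saddle point has a 56.8 kcal/mol barrier in electronic energy above the minimum at the reactant end of the path at ωB97M-V/def2-TZVP//B3LYP-D3(BJ)/def2-SVP in the gas phase.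

The method is the second variable. With the geometries held fixed, the barrier in electronic energy above the reactant at its lowest located minimum in the gas phase, always with the saddle point and the minima on both sides as optimised at B3LYP-D3(BJ)/def2-SVP, comes to 52.9 kcal/mol at B3LYP-D3(BJ)/def2-SVP, 53.3 kcal/mol at B3LYP-D3(BJ)/6-31G(d), 56.7 kcal/mol at M06-2X/def2-TZVP, 58.2 kcal/mol at ωB97X-D/6-311+G(d,p) and 56.8 kcal/mol at ωB97M-V/def2-TZVP. Each of these values can be set against that of the method used for the geometries. For the other small basis set, in electronic energy in the gas phase, the change from B3LYP-D3(BJ)/def2-SVP to B3LYP-D3(BJ)/6-31G(d)//B3LYP-D3(BJ)/def2-SVP moves the barrier, counted from the reactant at its lowest located minimum, by 0.4 kcal/mol, which counts as about the same. For the first of the alternative functionals, in electronic energy in the gas phase, the change from B3LYP-D3(BJ)/def2-SVP to M06-2X/def2-TZVP//B3LYP-D3(BJ)/def2-SVP raises the barrier, counted from the reactant at its lowest located minimum, by 3.8 kcal/mol. For the second, in electronic energy in the gas phase, the change from B3LYP-D3(BJ)/def2-SVP to ωB97X-D/6-311+G(d,p)//B3LYP-D3(BJ)/def2-SVP raises the barrier, counted from the reactant at its lowest located minimum, by 5.3 kcal/mol.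

The medium is the remaining variable, examined with two solvents and two continuum models for each. For toluene, going from the gas phase to a conductor-like polarizable continuum model of toluene at B3LYP-D3(BJ)/def2-SVP, in electronic energy, moves the barrier, counted from the reactant at its lowest located minimum, by 0.3 kcal/mol, which counts as about the same. With the other model of that solvent, going from the gas phase to the SMD (solvation model based on density) continuum model of toluene at B3LYP-D3(BJ)/def2-SVP, in electronic energy, moves the barrier, counted from the reactant at its lowest located minimum, by 0.8 kcal/mol, which counts as about the same. Turning to acetonitrile, going from the gas phase to a conductor-like polarizable continuum model of acetonitrile at B3LYP-D3(BJ)/def2-SVP, in electronic energy, moves the barrier, counted from the reactant at its lowest located minimum, by 0.4 kcal/mol, which counts as about the same. Finally, going from the gas phase to the SMD (solvation model based on density) continuum model of acetonitrile at B3LYP-D3(BJ)/def2-SVP, in electronic energy, moves the barrier, counted from the reactant at its lowest located minimum, by 0.8 kcal/mol, which counts as about the same.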